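A: The structures came first: `[H]\N=[CH:3]/[C:4](=N\[H])/[N:9]=[CH:8]/C>>[H]/N=[CH:3]\[CH:8](C)[N:9]=[C:4]=N`. The forecaster thought at once of a single carbon on the move.

B: Which carbon, and going where?

A: C3 sits on C4 on the left of the arrow and on C8 on the right. So C4-C3 breaks and C3-C8 forms, while N9 stays bonded to both C4 and C8. C8-N9 drops to a single bond and C4-N9 rises to a double bond, which leaves C4 with double bonds to two nitrogens. C3, C4, N9 and C8 make up the ring of four atoms at the transition state.

B: How high did it expect the climb to be?

A: The forecaster reasoned that a four-centre migration of a carbon fragment should be costly by nature. The migrating carbon would have to bond to two centres poorly aligned for overlap. The forecaster argued that the lone pair on N9 and the imine pi system should ease the change of bonding. It also expected a strong pull from the cumulated end of the product. The forecaster guessed a barrier from that balance of cost and relief.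

B: And the geometry of the saddle point?

A: The forecaster reasoned that bond breaking and bond making would share one cycle and that the driving force should be moderate. From that it expected a balanced transition state in the central region of the path, with C4-C3 stretched well past a normal single bond and C3-C8 slightly longer still.

B: Take the energies first.

A: For all that follows, the level is ωB97M-V/def2-TZVP//B3LYP-D3(BJ)/def2-SVP in the gas phase and the energies are given in electronic energy, unless something else is named; a barrier is counted from the minimum at the reactant end of the path. The step as a whole carries a -1.2 kcal/mol reaction energy in electronic energy between the minima at the two ends of the path at ωB97M-V/def2-TZVP//B3LYP-D3(BJ)/def2-SVP in the gas phase.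

B: And the saddle point?

A: In the calculation, the barrier in electronic energy above the minimum at the reactant end of the path in the gas phase, always with the saddle point and the minima on both sides as optimised at B3LYP-D3(BJ)/def2-SVP, comes to 79.3 kcal/mol at B3LYP-D3(BJ)/def2-SVP, 81.1 kcal/mol at M06-2X/def2-TZVP and 81.7 kcal/mol at ωB97M-V/def2-TZVP. The blind forecast of 42.0 kcal/mol for the barrier in electronic energy above the minimum at the reactant end of the path at ωB97M-V/def2-TZVP//B3LYP-D3(BJ)/def2-SVP in the gas phase was 39.7 kcal/mol too low.

B: Now the two bonds on C3. What are their lengths?

A: For the breaking bond, the calculation has C4-C3 measuring 1.51 Å at the reactant end of the path and C4-C3 measuring 1.85 Å at the transition state. The forecast of 2.05 Å for C4-C3 was 0.20 Å too long. For the new bond, the optimised geometries give C3-C8 measuring 1.52 Å at the product end of the path and C3-C8 measuring 2.09 Å at the transition state. The forecast of 2.15 Å for C3-C8 was 0.06 Å too long, which counts as a hit.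

B: Side by side at the saddle point?

A: C4-C3 at the transition state, 1.85 Å, is shorter than C3-C8, 2.09 Å.

B: Lengths aside, how far has each bond come?

A: Here by bond order is meant the Wiberg bond order in the IAO basis, by charge the IAO charge, at B3LYP-D3(BJ)/def2-SVP. Around C3 the saddle point has a bond order of 0.37 for C3-C8 at the transition state and a bond order of 0.52 for C4-C3. Around N9 it has a bond order of 1.48 for C4-N9 and a bond order of 1.24 for C8-N9. Counted as progress, C3-C8 has made 37% of its change in bond order, and C4-C3 has made 47% of its change in bond order.

B: What do the carbons carry meanwhile?

A: C3 has 0.01 e on C3 at the reactant end of the path and -0.09 e on C3 at the transition state. Its old partner has 0.22 e on C4 at the reactant end of the path and 0.28 e on C4 at the transition state. Its new partner has 0.10 e on C8 at the reactant end of the path and 0.12 e on C8 at the transition state.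

B: Does the path pause anywhere?

A: Along the path the bonds change in one stage.

B: Where, then, does the saddle point stand on that path?

A: On average the two forming and breaking bonds stand at 42% of their change in bond order at the transition state. The blind forecast that the transition state would be central holds: this is a central transition state.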